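A: In `Cl/C=C/[CH:1]=[CH:7]\[CH:4]=[CH:8]/[CH2:2]c1ccccc1>>Cl/C=C/[CH2:1]/[CH:7]=[CH:4]\[CH:8]=[CH:2]\c1ccccc1` the bond H2-C2 breaks and the bond H2-C1 forms. As drawn, from left to right, this step is a [1,5]-sigmatropic hydrogen shift.

B: What else changes along the chain between C1 and C2?

A: As drawn, C2-C8 and C4-C7 rise to a double bond, and C8-C4 and C7-C1 drop to a single bond. The phenyl ring stands on C2. The chlorovinyl group stands on C1.

B: H2 goes from one end of that chain to the other. How high is the climb, from which starting point is it counted, and how far does the figure move with level and medium?

A: Three questions. The word barrier needs a convention: barriers are counted from the reactant at its lowest located minimum; unless something else is named they are given in electronic energy, in the gas phase, at ωB97M-V/def2-TZVP//B3LYP-D3(BJ)/def2-SVP.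

B: Then how high does the saddle point stand?

A: The calculation gives a barrier of 39.2 kcal/mol in electronic energy above the reactant at its lowest located minimum at ωB97M-V/def2-TZVP//B3LYP-D3(BJ)/def2-SVP in the gas phase.

B: The path also has a minimum at its reactant end. What does a count from that point give?

A: Computed that way, the saddle point carries a barrier of 34.5 kcal/mol in electronic energy above the minimum at the reactant end of the path at ωB97M-V/def2-TZVP//B3LYP-D3(BJ)/def2-SVP in the gas phase.

B: Keep the geometries and swap the level. What does each level give?

A: Keeping the structures of the saddle point and of the minima on both sides as B3LYP-D3(BJ)/def2-SVP gave them, the barrier in electronic energy above the reactant at its lowest located minimum in the gas phase is 36.3 kcal/mol at B3LYP-D3(BJ)/def2-SVP, 37.1 kcal/mol at B3LYP-D3(BJ)/6-31G(d), 38.8 kcal/mol at M06-2X/6-311+G(d,p), 38.7 kcal/mol at M06-2X/6-31G(d) and 39.2 kcal/mol at ωB97M-V/def2-TZVP.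

B: Counted against the level of the geometry itself, what are the shifts?

A: Take the three in turn. Going from B3LYP-D3(BJ)/def2-SVP to B3LYP-D3(BJ)/6-31G(d)//B3LYP-D3(BJ)/def2-SVP, in electronic energy in the gas phase, moves the barrier, counted from the reactant at its lowest located minimum, by 0.8 kcal/mol, which counts as about the same. Next, going from B3LYP-D3(BJ)/def2-SVP to M06-2X/6-311+G(d,p)//B3LYP-D3(BJ)/def2-SVP, in electronic energy in the gas phase, raises the barrier, counted from the reactant at its lowest located minimum, by 2.5 kcal/mol. Then, going from B3LYP-D3(BJ)/def2-SVP to M06-2X/6-31G(d)//B3LYP-D3(BJ)/def2-SVP, in electronic energy in the gas phase, raises the barrier, counted from the reactant at its lowest located minimum, by 2.4 kcal/mol.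

B: And a continuum solvent around the molecule, at the level of the geometry?

A: Going from the gas phase to a conductor-like polarizable continuum model of acetonitrile at B3LYP-D3(BJ)/def2-SVP, in electronic energy, moves the barrier, counted from the reactant at its lowest located minimum, by 0.8 kcal/mol, which counts as about the same.

B: The second model of that solvent?

A: Going from the gas phase to the SMD (solvation model based on density) continuum model of acetonitrile at B3LYP-D3(BJ)/def2-SVP, in electronic energy, moves the barrier, counted from the reactant at its lowest located minimum, by 0.9 kcal/mol, which counts as about the same.

B: Now the other solvent.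

A: Going from the gas phase to a conductor-like polarizable continuum model of toluene at B3LYP-D3(BJ)/def2-SVP, in electronic energy, moves the barrier, counted from the reactant at its lowest located minimum, by 0.5 kcal/mol, which counts as about the same.

B: And its second model?

A: Going from the gas phase to the SMD (solvation model based on density) continuum model of toluene at B3LYP-D3(BJ)/def2-SVP, in electronic energy, moves the barrier, counted from the reactant at its lowest located minimum, by 0.4 kcal/mol, which counts as about the same.

B: Where does the step lead, from the reactant end of the path to the product end?

A: The path has a -2.7 kcal/mol reaction energy in electronic energy between the minima at the two ends of the path at B3LYP-D3(BJ)/def2-SVP in the gas phase. The step has a -2.7 kcal/mol reaction energy in electronic energy between the minima at the two ends of the path at ωB97M-V/def2-TZVP//B3LYP-D3(BJ)/def2-SVP in the gas phase.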